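Start at the reacting atoms in `CO[C:1](=[S:5])[O:2][c:3]1ccc(C(C)C)cc1>>CO[C:1]([S:5][c:3]1ccc(C(C)C)cc1)=[O:2]`. On the left, C1 carries a methoxy group, a single bond to O2 and a double bond to S5. O2 joins C1 to C3, a carbon of a benzene ring; each ring neighbour of C3 bears a hydrogen, and the ring carbon para to C3 bears an isopropyl group. As drawn, from left to right, this step is a 1,3 shift of an aryl group from oxygen to sulfur in O-aryl thiono compounds. The left-hand molecule is neutral, with S5 bonded to C1 alone and O2 as the bridge between C1 and the ring. The right-hand molecule is its neutral isomer, a carbonyl compound: C1 is bonded to the methoxy oxygen, to O2 and to S5, and S5 is the bridge to the isopropyl-bearing ring. Count neighbours at the two heteroatoms: S5 has one on the left and two on the right, C1 and C3, while O2 has two on the left and one on the right. Reading the labels across, C3-S5 is the new bond on the product side, between the ring carbon and sulfur. C3-O2 breaks, and this carbon-oxygen bond is gone from the product. O2-C1 rises to a double bond. C1-S5 drops to a single bond. All energies are electronic energies in the gas phase; reaction energies are differences between the reactant and the product, each at its lowest located minimum; the two levels differ in how the energy is computed, not in the structures: the geometries are those of B3LYP-D3(BJ)/def2-SVP. The reaction energy of this step is -13.1 kcal/mol at B3LYP-D3(BJ)/def2-SVP, -16.0 kcal/mol at B3LYP-D3(BJ)/def2-TZVP: a shift of -2.9 kcal/mol. For this class (253 counted steps), the same change of level shifts the reaction energy by -2.4 kcal/mol in the median, by -2.9 kcal/mol to -2.2 kcal/mol in eight of ten; this step, one of those counted, lies at the lower end of that span. For a further step of this class, take 2.4 kcal/mol off its reaction energy at B3LYP-D3(BJ)/def2-SVP to estimate the one at B3LYP-D3(BJ)/def2-TZVP; 0.5 kcal/mol is the margin, that span's farthest reach from its median; it is the shift's spread that the margin measures: how near either level comes to the true value is another matter. For this step the rule yields -13.1 kcal/mol less 2.4 kcal/mol, that is -15.5 kcal/mol; the calculation at B3LYP-D3(BJ)/def2-TZVP has -16.0 kcal/mol; the two values lie 0.5 kcal/mol apart, inside the margin; the rule aside, 2.9 kcal/mol separates the value at B3LYP-D3(BJ)/def2-SVP from the value at B3LYP-D3(BJ)/def2-TZVP.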